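The bonds to be made and broken, named by their labels, stand in the drawn reaction `CC(C)Oc1ccccc1-[c:9]1[n:7][n:3][n:1](C)[n:8]1>>CC(C)Oc1ccccc1[C:9]#[N+:8][N-:1]C.[N:7]#[N:3]`: C9-N7 breaks, N1-N3 breaks, and no pair of atoms that is apart on the left is joined on the right.

As drawn, from left to right, this step is a loss of dinitrogen from a 2-substituted tetrazole to a nitrile imine.

The left side holds one molecule, `CC(C)Oc1ccccc1-[c:9]1[n:7][n:3][n:1](C)[n:8]1`. Its ring has five members, one carbon and four nitrogens. Round that ring the atoms run C9, N7, N3, N1, N8 and back to C9. N1 carries a methyl group. C9 carries a benzene ring, and the ring carbon next to the one bonded to C9 bears an oxygen with an isopropyl group on it.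

The right side holds two molecules. One is `[N:7]#[N:3]`, dinitrogen, made of N7 and N3, and N3-N7 is drawn there as a triple bond. The other is `C[N-:1][N+:8]#[C:9]c1ccccc1OC(C)C`, the nitrile imine, with an open chain of three atoms, C9, N8 and N1. C9-N8 is drawn there as a triple bond, and N8 is joined to N1 by a single line. N8 bears a formal plus charge and N1 a formal minus charge. At one end of the chain, C9 has the benzene ring as its one other neighbour. At the opposite end, N1 has the methyl group as its one other neighbour.

Reaction energies are differences between the separate, relaxed molecules of the two sides; both levels are run on one set of geometries, from B3LYP-D3(BJ)/def2-SVP; electronic energies in the gas phase are used throughout.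

From M06-2X/def2-TZVP to ωB97M-V/def2-TZVP this step's reaction energy goes from 20.4 kcal/mol to 23.4 kcal/mol: the reaction energy shifts by +3.0 kcal/mol.

Within the class, over 274 counted steps, the median shift is +3.6 kcal/mol and eight of ten fall between +3.0 kcal/mol and +5.4 kcal/mol; this step is among those counted and lies at the lower end of that span.

With a further step of this class in hand, its reaction energy at M06-2X/def2-TZVP plus 3.6 kcal/mol stands for the one at ωB97M-V/def2-TZVP, give or take 1.8 kcal/mol, that span's farthest reach from its median; what the margin covers is the shift's spread among the counted steps, not the error of either level.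

Applied to this step, the rule turns 20.4 kcal/mol into 24.0 kcal/mol (plus 3.6 kcal/mol); the calculation at ωB97M-V/def2-TZVP has 23.4 kcal/mol; the difference, 0.6 kcal/mol, is inside the margin.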